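In `Clc1ccc([N:2]=[N+:4]=[N-:9])cc1.C[C:5]#[C:6]c1cccnc1>>C[c:5]1[n:9][n:4][n:2](-c2ccc(Cl)cc2)[c:6]1-c1cccnc1`, the bonds to be made are N2-C6 and N9-C5, and no bond is drawn as broken. N2 is the azide nitrogen that carries the chlorophenyl ring, and N9 is the terminal nitrogen. C6 is the alkyne carbon that carries the pyridine ring, and C5 is the one that carries the methyl group. The product holds a new five-membered ring of three nitrogens and two carbons. Among the ring's other bonds, C6-C5 is drawn triple in the alkyne and N4-N9 double in the azide.

The step drawn here, read from left to right, is a 1,3-dipolar cycloaddition of an azide to an alkyne.

The saddle point and the minima on both sides were optimised at B3LYP-D3(BJ)/def2-SVP, and every other level here is a single point on those structures. How high does the saddle point lie at the level of the geometry? How far does that number differ at each of the other levels? The discussion concerns this one saddle point, and it passes no judgement on which level is right. For the energies that come next, unless something else is named, an energy here is an electronic energy at B3LYP-D3(BJ)/def2-SVP in the gas phase and a barrier is counted from the separated molecules.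

The shifts come ahead of the barriers. The first pair of single points shares one functional and differs in basis set. For the first of these, in electronic energy in the gas phase, the change from B3LYP-D3(BJ)/def2-SVP to M06-2X/6-31G(d)//B3LYP-D3(BJ)/def2-SVP raises the barrier, counted from the separated molecules, by 5.1 kcal/mol. For the second, in electronic energy in the gas phase, the change from B3LYP-D3(BJ)/def2-SVP to M06-2X/def2-TZVP//B3LYP-D3(BJ)/def2-SVP raises the barrier, counted from the separated molecules, by 9.6 kcal/mol.

A third functional comes next, on the basis set of the geometry's own level. Here, in electronic energy in the gas phase, the change from B3LYP-D3(BJ)/def2-SVP to PBE0-D3(BJ)/def2-SVP//B3LYP-D3(BJ)/def2-SVP moves the barrier, counted from the separated molecules, by 0.3 kcal/mol: the two values count as about the same.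

The last pair again shares a functional and differs in basis set. In its first member, in electronic energy in the gas phase, the change from B3LYP-D3(BJ)/def2-SVP to ωB97X-D/def2-SVP//B3LYP-D3(BJ)/def2-SVP raises the barrier, counted from the separated molecules, by 4.5 kcal/mol. In its second, in electronic energy in the gas phase, the change from B3LYP-D3(BJ)/def2-SVP to ωB97X-D/def2-TZVP//B3LYP-D3(BJ)/def2-SVP raises the barrier, counted from the separated molecules, by 8.2 kcal/mol.

As for the height of the saddle point itself, one set of structures, the saddle point and the minima on both sides as optimised at B3LYP-D3(BJ)/def2-SVP, gives a barrier in electronic energy above the separated molecules in the gas phase of 13.4 kcal/mol at B3LYP-D3(BJ)/def2-SVP, 18.5 kcal/mol at M06-2X/6-31G(d), 23.0 kcal/mol at M06-2X/def2-TZVP, 13.7 kcal/mol at PBE0-D3(BJ)/def2-SVP, 17.9 kcal/mol at ωB97X-D/def2-SVP and 21.6 kcal/mol at ωB97X-D/def2-TZVP.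

Now the reaction energies, taken in the same order of levels, for the step from the azide and the alkyne to the five-membered ring. The calculation starts from a reaction energy of -67.5 kcal/mol between the separate, relaxed molecules of the two sides, in electronic energy at B3LYP-D3(BJ)/def2-SVP in the gas phase. The first pair of single points has a reaction energy of -72.8 kcal/mol between the separate, relaxed molecules of the two sides, in electronic energy at M06-2X/6-31G(d)//B3LYP-D3(BJ)/def2-SVP in the gas phase and a reaction energy of -64.5 kcal/mol between the separate, relaxed molecules of the two sides, in electronic energy at M06-2X/def2-TZVP//B3LYP-D3(BJ)/def2-SVP in the gas phase. Next comes a reaction energy of -76.2 kcal/mol between the separate, relaxed molecules of the two sides, in electronic energy at PBE0-D3(BJ)/def2-SVP//B3LYP-D3(BJ)/def2-SVP in the gas phase. The last pair has a reaction energy of -74.8 kcal/mol between the separate, relaxed molecules of the two sides, in electronic energy at ωB97X-D/def2-SVP//B3LYP-D3(BJ)/def2-SVP in the gas phase and a reaction energy of -67.7 kcal/mol between the separate, relaxed molecules of the two sides, in electronic energy at ωB97X-D/def2-TZVP//B3LYP-D3(BJ)/def2-SVP in the gas phase.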